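The bonds to account for are labelled in the reaction as drawn, `C[C:7]1=[C:4](c2ccc(C#N)cc2)[CH2:8][O:5][S@:6](=O)[CH2:3]1>>C[C:7]([C:4](c1ccc(C#N)cc1)=[CH2:8])=[CH2:3].O=[S:6]=[O:5]`: C3-S6 and C8-O5 break, and every other change falls between atoms that are already joined to each other. The step drawn here, read from left to right, is a retro-hetero-Diels-Alder loss of sulfur dioxide from a sultine to a diene. The reactant `C[C:7]1=[C:4](c2ccc(C#N)cc2)[CH2:8][O:5][S@:6](=O)[CH2:3]1` is a six-membered ring, and a walk round it names each reacting atom. C3 is a methylene carbon bonded to C7 and to S6. S6 is a stereogenic sulfur that bears C3, O5 and a second oxygen outside the ring, drawn with a double bond. O5 is the ring oxygen, bonded to S6 and to C8. C8 is a second methylene carbon, bonded to O5 and to C4. C4 and C7 are the two alkene carbons of the ring, and the ring double bond joins them.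

Two of the ring carbons bear groups. C7 carries a methyl group, and C4 carries a phenyl ring with a cyano group para to the point of attachment. C3 and C8 carry hydrogens and no other substituent. The two carbons that give up a bond to a heteroatom are thus both methylene carbons, and the two carbons that bear groups are neighbours in the ring.

Breaking C3-S6 and C8-O5 opens the ring at two places and releases S6 with O5 and the second oxygen as sulfur dioxide, `O=[S:6]=[O:5]`. On the sulfur side, O5-S6 rises to a double bond. On the carbon side, C3-C7 rises to a double bond, C4-C8 rises to a double bond, and C7-C4 drops to a single bond. All of these changes belong to the same step. The carbon chain that remains runs C3, C7, C4, C8 in a row and is the diene `[CH2:3]=[C:7](C)[C:4](=[CH2:8])c1ccc(C#N)cc1`: C3 and C8 are its two methylene ends, C7 and C4 its inner carbons, with the methyl group still on C7 and the cyanophenyl group still on C4. Of the six ring atoms, four stay in the diene and two leave in sulfur dioxide.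

At B3LYP-D3(BJ)/def2-SVP in the gas phase: electronic energies, counted from the minimum at the reactant end of the path; a bond's progress is the share made of its change in Wiberg bond order between the path's two ends. The transition state computed for this step is the exo one; the endo one lies lower in energy. The barrier comes to 19.3 kcal/mol, the reaction energy to +6.5 kcal/mol. At the saddle point C3-S6 measures 2.33 Å (bond order 0.40) and C8-O5 measures 1.95 Å (bond order 0.41). On the mean the two breaking bonds have come 55% of their way at the saddle point; the 276 steps of its class computed alike show a median of 55%, eight of ten between 53% and 57%: this step lies inside that span. Of these steps the half with a reaction energy of +7.3 kcal/mol or under has its saddle points at a median of 54%, the other half at 56%: in this class the bonds have come less far at the saddle points of the less uphill steps; this step is of the less uphill half. Its class beside two others computed alike, in the order of their median reaction energies; each gives that median and the median of how far the bonds have come at the saddle points: 108 steps of the kind a 1,5-electrocyclisation of an N-vinyl nitrile imine: -39.9 kcal/mol, 26%; 32 steps of the kind a 1,3-dipolar cycloaddition of a nitrone to a thiocarbonyl group: -15.2 kcal/mol, 34%; this step's own class, 276 steps: +7.3 kcal/mol, 55%. On a next step of this step's class allow for 2 points to either side of the class's median: eight of ten or more of its steps lie within that; less far the less uphill that next step is. At the more reliable ωB97M-V/def2-TZVP the median reaction energy for the 1,5-electrocyclisation of an N-vinyl nitrile imine would be about -51 kcal/mol in place of -39.9 kcal/mol.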